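In the alkene `COC(=O)[CH:9]=[C:3](C)C`, C3 carries two methyl groups, and C9 carries one hydrogen and the ester group. In the peracid `FC(F)(F)[C:10](=[O:2])[O:7][OH:1]`, O1 carries H1 and is bonded to O7, while C10 bears the trifluoromethyl group and the double-bonded O2. The step as drawn is `COC(=O)[CH:9]=[C:3](C)C.FC(F)(F)[C:10](=[O:2])[O:7][OH:1]>>COC(=O)[C@H:9]1[C:3](C)(C)[O:1]1.FC(F)(F)[C:10]([OH:2])=[O:7]`. The step drawn here, read from left to right, is an epoxidation of an alkene by a peracid (the Prilezhaev reaction). The new bonds are C9-O1, C3-O1 and H1-O2, and the bonds O1-H1 and O1-O7 break. C9-C3 drops to a single bond, C10-O2 drops to a single bond, and O7-C10 rises to a double bond.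

The forecaster reasoned that the two methyl groups on C3 would raise the electron density of the double bond. It expected the ester group on C9 to pull density out of that bond and to slow the attack. The forecaster argued that the trifluoromethyl group would make O1 very electrophilic and the carboxylate a much better leaving group. It thought this activation would counteract much of the deactivation by the ester. For the energy of the whole step, the forecaster reasoned that a weak oxygen-oxygen bond and a carbon-carbon pi bond would give way to two strong carbon-oxygen single bonds and a carbonyl acid. It expected the step to release energy in that exchange.

For the numbers, here the level is ωB97M-V/def2-TZVP//B3LYP-D3(BJ)/def2-SVP in the gas phase, energies are told in electronic energy and a barrier is measured from the separated molecules, save where something else is named. The calculation gives a barrier of 18.2 kcal/mol in electronic energy above the separated molecules at ωB97M-V/def2-TZVP//B3LYP-D3(BJ)/def2-SVP in the gas phase. As for the height of the climb, the blind forecast of 13.0 kcal/mol for the barrier in electronic energy above the separated molecules at ωB97M-V/def2-TZVP//B3LYP-D3(BJ)/def2-SVP in the gas phase came out 5.2 kcal/mol too low. The same saddle point also has a barrier of 29.3 kcal/mol in electronic energy above the complex of the two partners at ωB97M-V/def2-TZVP//B3LYP-D3(BJ)/def2-SVP in the gas phase. Counted from the complex of the two partners the barrier in electronic energy at B3LYP-D3(BJ)/def2-SVP in the gas phase is 16.3 kcal/mol higher than counted from the separated molecules. The depth of the complex is no sharp number here: in a double-zeta basis close partners borrow each other's basis functions, and that lowers both the complex and the transition state by a few kcal/mol against the separated molecules.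

The same geometries also serve for single-point energies: the barrier in electronic energy above the separated molecules in the gas phase, always with the saddle point and the minima on both sides as optimised at B3LYP-D3(BJ)/def2-SVP, comes to 7.1 kcal/mol at B3LYP-D3(BJ)/def2-SVP, 19.4 kcal/mol at M06-2X/6-311+G(d,p), 22.6 kcal/mol at M06-2X/def2-TZVP and 18.2 kcal/mol at ωB97M-V/def2-TZVP. Set against the level of the geometry, in electronic energy in the gas phase, the change from B3LYP-D3(BJ)/def2-SVP to M06-2X/6-311+G(d,p)//B3LYP-D3(BJ)/def2-SVP raises the barrier, counted from the separated molecules, by 12.3 kcal/mol. In the same comparison, in electronic energy in the gas phase, the change from B3LYP-D3(BJ)/def2-SVP to M06-2X/def2-TZVP//B3LYP-D3(BJ)/def2-SVP raises the barrier, counted from the separated molecules, by 15.5 kcal/mol. Continuum models of the surrounding medium come last: going from the gas phase to a conductor-like polarizable continuum model of acetonitrile at B3LYP-D3(BJ)/def2-SVP, in electronic energy, lowers the barrier, counted from the separated molecules, by 2.1 kcal/mol. Next, going from the gas phase to the SMD (solvation model based on density) continuum model of acetonitrile at B3LYP-D3(BJ)/def2-SVP, in electronic energy, lowers the barrier, counted from the separated molecules, by 2.2 kcal/mol. Finally, going from the gas phase to the SMD (solvation model based on density) continuum model of toluene at B3LYP-D3(BJ)/def2-SVP, in electronic energy, moves the barrier, counted from the separated molecules, by 0.7 kcal/mol: the two values count as about the same.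

The step has a reaction energy that comes to -52.3 kcal/mol in electronic energy between the separate, relaxed molecules of the two sides at ωB97M-V/def2-TZVP//B3LYP-D3(BJ)/def2-SVP in the gas phase. The blind forecast of -52.0 kcal/mol for the reaction energy in electronic energy between the separate, relaxed molecules of the two sides at ωB97M-V/def2-TZVP//B3LYP-D3(BJ)/def2-SVP in the gas phase came out 0.3 kcal/mol too high, which counts as a hit. The path has a reaction energy that comes to -54.3 kcal/mol in electronic energy between the minima at the two ends of the path at ωB97M-V/def2-TZVP//B3LYP-D3(BJ)/def2-SVP in the gas phase. The optimised path has a reaction energy that comes to -50.5 kcal/mol in electronic energy between the minima at the two ends of the path at B3LYP-D3(BJ)/def2-SVP in the gas phase.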